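Two bonds have to change in `C[N+:8](C)(/C=[C-:5]/N)[CH3:2]>>C[N:8](C)/C=[C:5](/N)[CH3:2]`: C2-C5 forms and C2-N8 breaks. The class of this step gathers steps that start from one molecule, drawn from a public data set and recomputed at one level, in each of which, as here, a carbon-carbon bond forms and a carbon-nitrogen bond breaks. Membership goes by the changing bonds and by which of them share an atom, not by what else the molecule bears; the largest member has 10 non-hydrogen atoms.

The reactant is a neutral molecule that carries two formal charges as drawn, plus on N8 and minus on C5. N8 is a quaternary nitrogen with four bonds to carbon: one to the methyl carbon C2, two to further methyl groups, and one to an end of a carbon-carbon double bond. That end is an unlabelled carbon bearing one hydrogen. The other end of the double bond is C5, which bears an amino group and no hydrogen, and the formal negative charge stands on this atom. The amino group on C5 and the nitrogen N8 are drawn trans across the double bond. N8 and C5 are not bonded to each other: the unlabelled carbon lies between them, and C2 stands three bonds from C5 along the chain through N8. In the product, the new bond makes C2 a methyl group on C5, drawn cis to N8, and C5 now bears this methyl group and the amino group on its double bond. N8 is a neutral tertiary amine nitrogen with two methyl groups and the unlabelled carbon as its three partners, and neither formal charge appears in the drawing.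

One level throughout, B3LYP-D3(BJ)/def2-SVP, geometries and harmonic frequencies included; 298.15 K, an ideal gas at 1 atm; in this class one molecule passes through the saddle point; each barrier is taken from the minimum at the reactant end of the path. Three terms lead from the electronic barrier to the free energy of activation: zero-point energy, thermal enthalpy, and minus the temperature times the entropy, each as a change. This step's barrier goes from 34.4 kcal/mol in electronic energy to 31.3 kcal/mol in free energy: by -3.1 kcal/mol. One molecule keeps its translation and nearly all its rotation: the entropy term alone comes to -0.4 kcal/mol. Among 135 steps of this class the correction runs from -3.1 kcal/mol to -0.2 kcal/mol in four cases of five, with -1.6 kcal/mol as its median; the step told here lies at the lower end of that range. A margin of 1.5 kcal/mol around the electronic barrier less 1.6 kcal/mol took in at least four in five of these steps: keep it for a further step. Checked on this step itself: 32.8 kcal/mol from the rule, 31.3 kcal/mol from the calculation, a distance of 1.5 kcal/mol, inside the margin. On the same geometries the more reliable ωB97M-V/def2-TZVP gives this step an electronic barrier of 41.6 kcal/mol.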